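`C[C:1]([CH3:3])=[C:4](C)[C:8](c1ccccc1F)=[O:7]`

The carbon that gives up hydrogen, C3, is a methyl group on C1, and C1 carries a second methyl group as well. C1 is double-bonded to C4, which bears a further methyl group and the carbonyl carbon C8. C8 holds the carbonyl oxygen O7 and a phenyl ring with a fluorine ortho to C8. The case as drawn is `C[C:1]([CH3:3])=[C:4](C)[C:8](c1ccccc1F)=[O:7]>>C[C:1](=[CH2:3])/[C:4](C)=[C:8](/c1ccccc1F)[OH:7]`.

As drawn, from left to right, this step is a [1,5] sigmatropic shift of hydrogen from a methyl group, cis to the carbonyl group, to the oxygen of an enone or enal, giving a dienol.

In the drawn structures H3-C3 breaks and H3-O7 forms. C3-C1 rises to a double bond and C4-C8 rises to a double bond, while C1-C4 drops to a single bond and C8-O7 drops to a single bond.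

The forecaster expected one concerted transition state and no intermediate. The forecaster reasoned that the dienol should be less stable than the ketone because a carbon-oxygen double bond would be traded for a carbon-carbon one. It inferred that an uphill step should have a late transition state, with H3-C3 changing before H3-O7. The forecaster argued that the neutral carbonyl oxygen would be only weakly basic and, mistakenly, that the methyl hydrogen would not be acidic; a γ hydrogen of an enone is in fact weakly acidic, much like the α hydrogen of a ketone. It thought that the methyl groups on C1 and C4 and a twisted aryl ketone would make the cyclic arrangement costly to reach. It expected these costs to weigh on the barrier.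

What follows is electronic energy at B3LYP-D3(BJ)/def2-SVP in the gas phase, with each barrier counted from the minimum at the reactant end of the path, wherever nothing else is named. By bond order is meant the Wiberg bond order in the IAO basis.

How many stages does the path have? The blind forecast that the path would run in one stage holds: the path has a single stage.

Where does the transition state lie? The transition state comes at 45% of the stretch of the path in which the bonds change. The blind forecast that the transition state would be late does not hold: judged by how far the bond changes have come at the transition state, 53% on average (under 40% early, over 60% late), the transition state is central; the per cent of the stretch says where it lies on the way, which is another measure.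

How high is the transition state? The calculation gives a barrier of 30.7 kcal/mol at ωB97M-V/def2-TZVP//B3LYP-D3(BJ)/def2-SVP in the gas phase, in electronic energy, above the minimum at the reactant end of the path, and beside it a barrier of 27.2 kcal/mol at B3LYP-D3(BJ)/def2-SVP in the gas phase, in electronic energy, above the minimum at the reactant end of the path. The blind forecast of 36.0 kcal/mol for the barrier in electronic energy above the minimum at the reactant end of the path at B3LYP-D3(BJ)/def2-SVP in the gas phase was 8.8 kcal/mol too high.

Do H3-C3 and H3-O7 change together or one after the other? At the transition state, H3-C3 and H3-O7 are about equally far along. For each bond taken alone, H3-C3 is half changed at 42% of the stretch of the path in which the bonds change, and H3-O7 is half changed at 44% of that stretch. For the sequence of the two bonds, the blind forecast that H3-C3 would change before H3-O7 along the path stays open: the calculation does not settle it.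

Now to H3 between C3 and O7: once 51% of the stretch of the path in which the bonds change lies behind, the electronic energy at B3LYP-D3(BJ)/def2-SVP in the gas phase has come to 25.9 kcal/mol above the minimum at the reactant end of the path; H3-O7 measures 1.14 Å (bond order 0.53), H3-C3 measures 1.47 Å (0.32). Then, for the same H3-O7 and H3-C3, once 99% of that stretch lies behind, the energy has come to 15.0 kcal/mol; H3-O7 measures 0.98 Å (bond order 0.76), H3-C3 measures 1.87 Å (0.07).

From the point at 99% of that stretch the energy has 4.3 kcal/mol yet to fall to the minimum at the product end of the path. The step has a 10.7 kcal/mol reaction energy at B3LYP-D3(BJ)/def2-SVP in the gas phase, in electronic energy, between the minima at the two ends of the path.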